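`O=[C:2]1[CH2:9]/[C:7](=C\c2ccncc2)[O:1]1`

The bonds that have to break are C9-C2 and O1-C7 in `O=[C:2]1[CH2:9]/[C:7](=C\c2ccncc2)[O:1]1>>O=[C:2]=[O:1].C(c1ccncc1)=[C:7]=[CH2:9]`, and C9-C7 and C2-O1 each rise to a double bond. The step drawn here, read from left to right, is a loss of carbon dioxide from a 4-alkylidene beta-lactone to an allene. The reactant, `O=[C:2]1[CH2:9]/[C:7](=C\c2ccncc2)[O:1]1`, holds a four-membered ring of three carbons and one oxygen: C2, C9, C7 and O1. C2 is the carbonyl carbon of this ring; it bears an exocyclic oxygen through a double bond and is joined by single bonds to O1 and to C9. C9 is a methylene carbon with two hydrogens, and it stands between C2 and C7. C7 is joined by single bonds to C9 and to O1, and it carries an exocyclic double bond to an unlabelled carbon. That alkene carbon bears one hydrogen and a pyridine ring, attached through the ring carbon opposite the ring nitrogen. The two bonds that break share no atom and lie opposite each other in the drawn ring, so the ring comes apart into two pairs of ring atoms: C2 with O1, and C9 with C7. No new bond joins atoms that were apart in the reactant, and every species is drawn neutral. The pyridine ring takes part in none of the drawn bond changes. In `O=[C:2]=[O:1]`, C2 now bears two double bonds, one to O1 and one to the oxygen that was exocyclic. In `[CH2:9]=[C:7]=Cc1ccncc1`, C7 now bears two double bonds, one to the methylene carbon C9 and one to the carbon that carries the pyridine ring. Geometries from B3LYP-D3(BJ)/def2-SVP; on them electronic energies in the gas phase, barriers from the reactant at its lowest located minimum. Between B3LYP-D3(BJ)/def2-SVP and ωB97M-V/def2-TZVP this step's barrier moves by +3.1 kcal/mol: from 49.8 kcal/mol to 52.9 kcal/mol. Over 39 steps of the class, computed alike, that change has a median of +3.8 kcal/mol; its middle eight tenths run from +3.2 kcal/mol to +4.4 kcal/mol: this step lies under the lower end of that span. The barrier at B3LYP-D3(BJ)/def2-SVP with the class's median added came within 0.6 kcal/mol of the barrier at ωB97M-V/def2-TZVP in eight of ten or more of these steps: allow for as much on a next step of the class. This step's own sum, 53.6 kcal/mol, misses its barrier at ωB97M-V/def2-TZVP by 0.7 kcal/mol: more than the allowance; with nothing added the two barriers lie 3.1 kcal/mol apart; this step is one of the 39 steps counted.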